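On seeing the two structures, the forecaster thought of a dipole adding across an alkene, with a five-membered ring as the outcome. The molecules are `CC[CH:3]=[N+:2]=[N-:7]` and `[CH2:8]=[C:1](C)C`, and the ring product is `CC[C@H:3]1[CH2:8][C:1](C)(C)[N:7]=[N:2]1`. As drawn, the new bond C3-C8 forms at the methylene end of the alkene. The new bond N7-C1 forms at the carbon that carries the two methyl groups. The forecaster reasoned that the carbon end of the dipole would be its nucleophilic end and would seek the open terminus of the alkene. It reasoned that the nitrogen terminus would take the substituted carbon, which should be able to carry positive character as it develops. The carbon-carbon contact was expected to rest on the stronger interaction between the partners and to meet the freer carbon, so the forecaster expected this distance to be the shorter of the two at the saddle point. The nitrogen-carbon contact was expected to be noticeably longer, since the forecaster thought a carbon with two methyl groups would be harder to approach.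

For the barrier, the forecaster judged that the two molecules would not complement each other strongly in electronic terms. It reasoned that the alkene should be only weakly activated toward a simple alkyl diazo compound, and that the methyl groups on C1 would add to the cost of bringing up the nitrogen end. A middling barrier was therefore expected, one that should remain within thermal reach. The forecaster argued that two sigma bonds and a ring made at the expense of pi bonds would release much energy, so the saddle point should come early and both forming bonds should still be long there.

Now to the calculation. For naming, partner A is `CC[CH:3]=[N+:2]=[N-:7]`, which bears N2, C3 and N7, and partner B is `[CH2:8]=[C:1](C)C`, which bears C1 and C8. At the saddle point the reacting atoms C3, N2, N7, C1 and C8 form a ring of five atoms, and along the path the bonds change in one stage. The geometry comes before the energies, and the carbon-carbon contact is taken up at once. The optimised saddle point has C3-C8 measuring 2.25 Å at the transition state, against C3-C8 measuring 1.53 Å at the product end of the path. On this distance, the blind forecast of 2.20 Å for C3-C8 at the transition state came out 0.05 Å too short, which counts as a hit. The other contact closes the ring at the nitrogen terminus. There the structure shows N7-C1 measuring 2.32 Å, which is to be set beside N7-C1 measuring 1.51 Å at the product end of the path. The blind forecast of 2.50 Å for N7-C1 at the transition state came out 0.18 Å too long.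

Lengths alone do not tell how much bonding has been built up, and bond orders serve for that question; by bond order is meant the Wiberg bond order in the IAO basis, at B3LYP-D3(BJ)/def2-SVP. In this measure C3-C8 has covered 34% of the way to its product bond order at the transition state, and N7-C1 has covered 27% of the way to its product bond order. The comparison of the two contacts is that the bond order of N7-C1 at the transition state, 0.26, is smaller than that of C3-C8, 0.34. The bonds within the two partners have responded as well: the dipole has a bond order of 1.29 for C3-N2 at the transition state and a bond order of 2.26 for N2-N7, while the alkene has a bond order of 1.58 for C8-C1. Over both contacts, on average the two forming bonds stand at 31% of their change in bond order. As to the place of the saddle point on the path, the blind forecast that the transition state would be early holds: the saddle point is early.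

The energies remain, and their convention is stated once: the level is ωB97M-V/def2-TZVP//B3LYP-D3(BJ)/def2-SVP in the gas phase and the energies are given in electronic energy, unless something else is named; a barrier is counted from the separated molecules. The overall change from the two molecules to the ring is a reaction energy in electronic energy between the separate, relaxed molecules of the two sides at ωB97M-V/def2-TZVP//B3LYP-D3(BJ)/def2-SVP in the gas phase that comes to -42.6 kcal/mol. The cost of reaching the saddle point can be split between the partners at the level of the geometry. In that analysis the 17.9 kcal/mol of electronic energy to distort partner A, the 6.8 kcal/mol of electronic energy to distort partner B and the electronic interaction energy of -13.0 kcal/mol between them add up to the barrier of 11.7 kcal/mol in electronic energy above the separated molecules at B3LYP-D3(BJ)/def2-SVP in the gas phase. Between the two partners, the electronic distortion energy of partner A at B3LYP-D3(BJ)/def2-SVP in the gas phase, 17.9 kcal/mol, is larger than that of partner B, 6.8 kcal/mol. The single-point energy on the same geometry yields a 15.6 kcal/mol barrier in electronic energy above the separated molecules at ωB97M-V/def2-TZVP//B3LYP-D3(BJ)/def2-SVP in the gas phase. Regarding the height of this climb, the blind forecast of 14.0 kcal/mol for the barrier in electronic energy above the separated molecules at ωB97M-V/def2-TZVP//B3LYP-D3(BJ)/def2-SVP in the gas phase came out 1.6 kcal/mol too low, which counts as a hit.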